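The question is how high the barrier of the step `CC(C)(C)O[C@:5](Oc1ccccc1)([N@H+:4]1C[C@H](O)[C@H](O)[C@@H](O)[C@H](O)[C@H]1CO)[O-:1].c1ccc[c:8]([nH:6]1)=[O:2]>>CC(C)(O[C@:5]([N:4]1[C@H](CO)[C@@H](O)[C@H](O)[C@@H](O)[C@H](C1)O)([OH:1])Oc1ccccc1)C.c1cc[c:8]([OH:2])[n:6]c1` is, and how long the bonds N4-H4 and H4-O2 are at its transition state.

On seeing the structures, the forecaster thought that the pyridone would span the two charged sites of the substrate. It reasoned that separated charges on nearby atoms would be very unfavourable in the gas phase, so neutralising them should release a great deal of energy. The forecaster judged that the alkoxide oxygen O1 would be a strong base, so H6 should move with very little resistance. The forecaster argued that N4 would be a poor base with three electronegative oxygens on C5, so its protonated form should be unusually acidic. It reasoned that O2 should become more basic as H6 left the pyridone. The two transfers should then be concerted but asynchronous, with H6 ahead of H4. The forecaster judged that the partners would need little reorganisation, so the barrier should come mainly from stretching the bonds to the protons. It concluded that the transition state should be early with respect to H4. N4-H4 should then be only modestly stretched, and H4-O2 should still be long.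

The drawing shows a proton relay through 2-pyridone that turns a zwitterionic tetrahedral adduct into the neutral form.

C5 carries O1, N4, the tert-butoxy oxygen and the phenoxy oxygen. In the substrate N4 bears H4 and a positive charge, while O1 bears a negative charge. In the products both charges are gone, O1 bears the former H6, and O2 bears the former H4. Two bonds form, O1-H6 and H4-O2, and two break, N4-H4 and N6-H6.

OrbMol v2 (a neural network potential) gave both geometries and energies. The zero is the minimum on the reactant side, with gas-phase electronic energy; at the start of the path the molecules lie together as one complex.

Now the height of the step. The computation gives an 8.3 kcal/mol barrier. The blind guess of 2.5 kcal/mol for the barrier lies 5.8 kcal/mol under the calculated value. The start is one located arrangement of the partners, in one conformer, which need not be the lowest.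

Proton H6 comes next. Nitrogen N6 carries it as drawn, with an N6-H6 length of 1.04 Å at the start of the path. The saddle point has N6-H6 measuring 1.64 Å at the saddle. Beside this length stands O1-H6 at 1.02 Å at the transition state, and then comes O1-H6 at 0.99 Å at the product end of the path.

Wiberg bond orders are those of GFN2-xTB. For the same proton, the structure has an O1-H6 bond order of 0.72 at the saddle point and an N6-H6 bond order of 0.13. Around C5 the calculation places a C5-O1 bond order of 1.06 and an N4-C5 bond order of 0.86. Within the pyridone part stands an O2-C8 bond order of 1.26.

What remains is proton H4. Its bond to nitrogen has an N4-H4 bond order of 0.51. Nitrogen N4 carries this proton as drawn, with N4-H4 of length 1.03 Å at the start of the path. The saddle point shows N4-H4 at 1.22 Å at the transition state. The forecast of 1.15 Å for N4-H4 is 0.07 Å shorter than the calculated value.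

On the oxygen side, O2 carries the former H4 in the product, with H4-O2 measuring 1.00 Å in the path's last minimum. The saddle point has an H4-O2 bond order of 0.37 at the saddle point, and its geometry gives H4-O2 of length 1.29 Å at the saddle. The forecast of 1.42 Å for H4-O2 is 0.13 Å longer than the calculated value. The potential was trained to match ωB97M-V with def2-TZVPD. One shift fitted to DFT on similar steps lowered the energy of the saddle point by three tenths of a kcal/mol. The electronic energies hold no zero-point energy, and a hydrogen moves in this step. A hydrogen bond that is not drawn joins a hydroxyl hydrogen of the substrate to O2 at the start and at the saddle point.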